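`F[C:2]F.Br[C:8]1=[CH:9]CCC1`

What do the two molecules of this step become, and which bonds are new on the product side?

Two fluorine atoms sit on C2, a bromine atom sits on C8, and C9, next to C8, carries one hydrogen: `F[C:2]F.Br[C:8]1=[CH:9]CCC1>>F[C:2]1(F)[C@@:8]2(Br)CCC[C@@H:9]12`. The step drawn here, read from left to right, is an addition of a singlet carbene to an alkene (cyclopropanation).

One reactant is difluorocarbene, the other bromocyclopentene, a five-membered ring with C8-C9 as its one double bond. The single product is a bicyclic bromide in which a three-membered ring shares one edge with the five-membered ring. C2-C8 and C2-C9 are the new bonds, and C2 becomes the ring atom that carries both fluorines. C8-C9 drops to a single bond and becomes the shared edge. No bond is lost outright. C8 and C9 are drawn as stereocentres in the product, and the bromoalkene has none.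

The class is one in which two molecules become one; the level is B3LYP-D3(BJ)/def2-SVP in the gas phase, for geometries and harmonic frequencies too; for both reaction energies the reactant side's energy is taken off the product side's: a difference between the separate, relaxed molecules of the two sides. For this step the calculation gives a reaction energy of -53.6 kcal/mol in electronic energy and of -49.4 kcal/mol with zero-point energy: its correction is +4.2 kcal/mol. Zero-point energy is what vibrations hold even at absolute zero; two molecules end as one, so free motion has turned into further vibrations, and the product side holds more zero-point energy. Across all classes, over 22,029 computed steps in which two molecules become one (none larger than 28 non-hydrogen atoms), +4.5 kcal/mol is the median correction, and from +3.4 kcal/mol to +5.6 kcal/mol lie four in five; so a step of no known class is estimated by its electronic reaction energy plus 4.5 kcal/mol, with 1.1 kcal/mol as the margin. That margin comes from the classes counted, most of them cycloadditions, and holds less often outside them. Narrowed to this class (134 counted steps) the median correction is +4.0 kcal/mol and four in five fall between +3.6 kcal/mol and +4.3 kcal/mol; this step's own correction lies inside that range. Knowing the class sharpens the estimate: add 4.0 kcal/mol to the electronic reaction energy of a further step to reach the one with zero-point energy, margin 0.4 kcal/mol, as far as that range reaches from the median; neither margin says how accurate a reaction energy is at this level: each measures the spread of the correction. Worked on this step, the rule by the count of molecules gives -49.1 kcal/mol; computed: -49.4 kcal/mol; 0.3 kcal/mol apart, inside the count's margin of 1.1 kcal/mol. Worked with the class's median, -53.6 kcal/mol plus 4.0 kcal/mol comes to -49.6 kcal/mol, 0.2 kcal/mol from the computed -49.4 kcal/mol, inside the class's margin of 0.4 kcal/mol; the nearer estimate is the class's.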